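The forecaster could see the structures, the bonds that change, the level and the medium; it could see no number of the calculation. The step as drawn is `Clc1ccc[n:4]c1.Clc1ccc([C:2](=[O:3])[O:6][OH:1])cc1>>Clc1ccc[n+:4]([O-:1])c1.Clc1ccc([C:2]([OH:3])=[O:6])cc1`. As drawn, from left to right, this step is an oxidation of a pyridine at nitrogen to its N-oxide by a peracid. Partner A is `Clc1ccc[n:4]c1`, which bears N4, and partner B is `[O:3]=[C:2]([O:6][OH:1])c1ccc(Cl)cc1`, which bears O1, C2, O3, O6 and H1.

Read the drawing with care. In partner B, C2 carries O3 as its carbonyl oxygen and also carries O6. O6 is bonded to O1, and O1 is bonded to H1. In partner A, N4 is the ring nitrogen, and a chlorine stands meta to it. On the ring of partner B a chlorine stands para to the peroxy acid group. Comparing the two sides of the arrow, N4-O1 and H1-O3 form, while O1-H1 and O1-O6 break. On the product side, O6-C2 gains double-bond character and C2-O3 drops to a single bond.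

What has to be known? The height of the climb, the lengths of N4-O1 and O1-O6 at the saddle point, and where on the path that saddle point lies.

The forecaster reasoned that the lone pair on N4 would attack O1 and that H1 would migrate to O3 in the same motion. It reasoned that the chlorine on the pyridine ring would make N4 a poorer nucleophile and would raise the barrier. It expected the chlorine on the benzoyl ring to make partner B a slightly better electrophile and to lower the barrier a little. The forecaster judged that the two effects would partly offset each other. It assumed that no solvent would stabilise the charge separation. The forecaster expected N4-O1 to be long at the saddle point compared with the final nitrogen-oxygen bond. It expected O1-O6 to be stretched from its normal length. It reasoned that the peroxide stretch would be modest and that the new bond to nitrogen would be far from formed. It expected the proton transfer to be nearly complete. The forecaster concluded that the transition state would be central.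

So how high is the climb? The setting, unless another is named: free energy (harmonic, 1 atm), M06-2X/def2-TZVP//B3LYP-D3(BJ)/def2-SVP, the gas phase, with a barrier measured from the separated molecules. Electronic energy comes first: the calculation gives a barrier of 12.1 kcal/mol in electronic energy above the separated molecules at B3LYP-D3(BJ)/def2-SVP in the gas phase. With the saddle point and the minima on both sides kept as optimised at B3LYP-D3(BJ)/def2-SVP, the barrier in free energy (harmonic, 1 atm) above the separated molecules in the gas phase comes to 22.6 kcal/mol at B3LYP-D3(BJ)/def2-SVP, 32.6 kcal/mol at ωB97M-V/def2-TZVP, 29.6 kcal/mol at ωB97X-D/6-311+G(d,p), 32.4 kcal/mol at ωB97X-D/def2-TZVP and 36.6 kcal/mol at M06-2X/def2-TZVP. The blind forecast of 22.0 kcal/mol for the barrier in free energy (harmonic, 1 atm) above the separated molecules at M06-2X/def2-TZVP//B3LYP-D3(BJ)/def2-SVP in the gas phase lies 14.6 kcal/mol under the calculated value.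

And what separates the two ends of the step? The computed value is a -22.3 kcal/mol reaction energy in free energy (harmonic, 1 atm) between the separate, relaxed molecules of the two sides at M06-2X/def2-TZVP//B3LYP-D3(BJ)/def2-SVP in the gas phase.

What does it cost to bring each partner into its saddle-point shape? The electronic distortion energy of partner B at B3LYP-D3(BJ)/def2-SVP in the gas phase, 32.0 kcal/mol, is larger than that of partner A, 1.2 kcal/mol. Between the two distorted partners the calculation finds an electronic interaction energy of -21.2 kcal/mol between the two distorted partners at the transition state at B3LYP-D3(BJ)/def2-SVP in the gas phase. Which pairing of frontier orbitals lies closer? The gap from the HOMO of partner B to the LUMO of partner A at B3LYP-D3(BJ)/def2-SVP, 6.1 eV, is larger than the gap from the HOMO of partner A to the LUMO of partner B at B3LYP-D3(BJ)/def2-SVP, 5.1 eV.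

How many stages does the path have? The path runs in one stage.

Now the geometry, beginning with the peroxide link. The optimised structures have O1-O6 at 1.42 Å at the reactant end of the path and O1-O6 at 1.88 Å at the transition state. The forecast of 1.88 Å for O1-O6 is exactly the calculated value and counts as a hit.

What length does the new bond to nitrogen have? The path ends with N4-O1 at 1.29 Å at the product end of the path and passes through N4-O1 at 1.81 Å at the transition state. The forecast of 2.05 Å for N4-O1 is 0.24 Å longer than the calculated value.

Where does H1 stand at that point? The saddle point has O1-H1 at 1.02 Å and H1-O3 at 1.59 Å. For comparison, the two ends of the path have O1-H1 at 1.01 Å at the reactant end of the path and H1-O3 at 1.01 Å at the product end of the path.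

Has charge crossed between the partners by then? The charges are IAO charges and the bond orders are of Wiberg's kind, in the IAO basis, at B3LYP-D3(BJ)/def2-SVP. Partner A has given up 0.43 e of charge at the transition state, and partner B has taken up 0.43 e of charge at the transition state. The attacking atom shows a charge of -0.23 e on N4 at the reactant end of the path and a charge of -0.03 e on N4 at the transition state. For the oxygen that stays on C2 the calculation has a charge of -0.18 e on O6 at the reactant end of the path and a charge of -0.39 e on O6 at the transition state.

That leaves the question of position, and it needs each bond taken in turn. The saddle point has a bond order of 0.49 for N4-O1 and a bond order of 0.45 for O1-O6. Around the proton it has a bond order of 0.69 for O1-H1 and a bond order of 0.17 for H1-O3. Set against the whole change from one end of the path to the other, O1-O6 stands at 54% of its change in bond order, and N4-O1 stands at 37% of its change in bond order. For the proton's two bonds, H1-O3 stands at 24% of its change in bond order, and O1-H1 stands at 2% of its change in bond order. The proton transfer thus falls short of the forecaster's guess that it would be nearly complete. On average the four forming and breaking bonds stand at 29% of their change in bond order, and the calculation gives a synchronicity of 0.64 at the transition state. The blind forecast that the transition state would be central does not hold: the saddle point is early.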